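A: In `C[C:2]1(C)[S:6][CH:4]=[CH:1][CH:7]=[C:8]1c1ccc([N+](=O)[O-])cc1>>C[C:2](C)=[C:8](c1ccc([N+](=O)[O-])cc1)/[CH:7]=[CH:1]\[CH:4]=[S:6]` one bond has to break, S6-C2, and no bond forms between atoms that were apart.

B: What happens to the other bonds of the ring?

A: Read the two drawings side by side. The ring has six atoms: S6, C4, C1, C7, C8 and C2. S6-C4 rises to a double bond, C7-C1 rises to a double bond, and C2-C8 rises to a double bond. C8-C7 drops to a single bond, and C1-C4 drops to a single bond.

B: And the substituents?

A: C2 carries two methyl groups and C8 carries the benzene ring with the nitro group. Both groups keep their carbons in the open chain, and C4 ends up as the carbon of the thiocarbonyl group.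

B: What is the step called?

A: The step drawn here, read from left to right, is a six-electron ring opening of a 2H-thiopyran, in which the bond from sulfur to the saturated ring carbon breaks, to an open-chain thiocarbonyl compound with a cis middle double bond.

B: Which geometries do we have for it?

A: One set. The saddle point and the minima on both sides were optimised at B3LYP-D3(BJ)/def2-SVP, and every other level here is a single point on those geometries.

B: Then two questions are open. What does each of the other levels do to the barrier, and how high does the barrier stand at each level?

A: The level is B3LYP-D3(BJ)/def2-SVP in the gas phase and the energies are given in electronic energy, unless something else is named; a barrier is counted from the reactant at its lowest located minimum.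

B: Start with B3LYP/6-31G(d).

A: Going from B3LYP-D3(BJ)/def2-SVP to B3LYP/6-31G(d)//B3LYP-D3(BJ)/def2-SVP, in electronic energy in the gas phase, moves the barrier, counted from the reactant at its lowest located minimum, by 1.0 kcal/mol, which counts as about the same.

B: And M06-2X/def2-TZVP?

A: Going from B3LYP-D3(BJ)/def2-SVP to M06-2X/def2-TZVP//B3LYP-D3(BJ)/def2-SVP, in electronic energy in the gas phase, raises the barrier, counted from the reactant at its lowest located minimum, by 6.8 kcal/mol.

B: Those are the shifts. What are the barriers themselves?

A: On the geometries optimised at B3LYP-D3(BJ)/def2-SVP, the saddle point's and those of the minima on both sides, the barrier in electronic energy above the reactant at its lowest located minimum in the gas phase comes to 23.8 kcal/mol at B3LYP-D3(BJ)/def2-SVP, 22.8 kcal/mol at B3LYP/6-31G(d) and 30.6 kcal/mol at M06-2X/def2-TZVP.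

B: Now the two ends of the path. What energy lies between the ring and the open chain?

A: Between `CC1(C)SC=CC=C1c1ccc([N+](=O)[O-])cc1` and `CC(C)=C(/C=C\C=S)c1ccc([N+](=O)[O-])cc1` the calculation has a reaction energy of 15.5 kcal/mol in electronic energy between the separate, relaxed molecules of the two sides at B3LYP-D3(BJ)/def2-SVP in the gas phase.

B: And at the other two levels, in the same order?

A: Next stands a reaction energy of 10.2 kcal/mol in electronic energy between the separate, relaxed molecules of the two sides at B3LYP/6-31G(d)//B3LYP-D3(BJ)/def2-SVP in the gas phase. The remaining level gives a reaction energy of 17.7 kcal/mol in electronic energy between the separate, relaxed molecules of the two sides at M06-2X/def2-TZVP//B3LYP-D3(BJ)/def2-SVP in the gas phase.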